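Let us start with what you can read off the drawing. The reaction is `[Cl-:2].C=C[CH2:3][Br:1]>>C=C[CH2:3][Cl:2].[Br-:1]`. One partner is a bare chloride ion, `[Cl-:2]`, carrying a formal negative charge. The other is `C=C[CH2:3][Br:1]`. Look at C3 in it: a methylene carbon that holds two hydrogens, the bromine Br1, and a vinyl group as its carbon neighbour. On the product side you find `C=C[CH2:3][Cl:2]` and `[Br-:1]`; the carbon skeleton and the double bond are drawn as they were, and the negative charge now sits on bromine.

Which bonds must change? Only two. Cl2-C3 forms. C3-Br1 breaks. Both changes happen at the same carbon, C3.

That leaves us with questions. How high is the climb? Where on the path does the top lie? And do the two bonds change side by side, or one after the other? We will walk the path from the reactant end to the product end and collect the answers as we go.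

Two conventions come in now. On the energies: barriers are counted from the complex of the two partners; the geometries were optimised in that medium too; unless something else is named they are given in electronic energy, in a conductor-like polarizable continuum model of acetonitrile, at B3LYP-D3(BJ)/ma-def2-SVP (with p functions on hydrogen). On the bonding measures: charges are IAO charges and bond orders are Wiberg bond orders in the IAO basis.

Begin near the reactant end and look at the two distances at C3, the one to chlorine and the one to bromine. In the calculation, 4% into the stretch of the path in which the bonds change, the electronic energy at B3LYP-D3(BJ)/ma-def2-SVP (with p functions on hydrogen) in a conductor-like polarizable continuum model of acetonitrile stands at 4.1 kcal/mol above the complex of the two partners; Cl2-C3 is 3.09 Å long (bond order 0.04), C3-Br1 is 2.15 Å long (0.82).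

What comes next? The top of the path. Where is it? The computed path says that the transition state lies at 52% of the stretch of the path in which the bonds change. How high is it? The saddle point stands for a barrier of 12.1 kcal/mol in electronic energy above the complex of the two partners at B3LYP-D3(BJ)/ma-def2-SVP (with p functions on hydrogen) in a conductor-like polarizable continuum model of acetonitrile. A second level on the same geometries yields a barrier of 16.8 kcal/mol in electronic energy above the complex of the two partners at ωB97M-V/def2-TZVP//B3LYP-D3(BJ)/ma-def2-SVP (with p functions on hydrogen) in a conductor-like polarizable continuum model of acetonitrile.

Now go on to the product end and look at the same two contacts at C3 again, with the same two bond orders. There, 96% into the stretch of the path in which the bonds change, the electronic energy at B3LYP-D3(BJ)/ma-def2-SVP (with p functions on hydrogen) in a conductor-like polarizable continuum model of acetonitrile stands at 3.8 kcal/mol above the complex of the two partners; Cl2-C3 is 1.99 Å long (bond order 0.81), C3-Br1 is 3.14 Å long (0.04).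

You have both ends of the stretch in front of you now, so put the lengths and bond orders side by side for yourself. One question is still open: what is the sequence of the two bond changes? As for that, along the path C3-Br1 changes before Cl2-C3.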